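Which groups sit at the reacting atoms of `[CH:8]#[N+:6][O-:1].[CH2:5]=[O:7]>>[CH:8]1=[N:6][O:1][CH2:5][O:7]1`? On the left stands a nitrile oxide: C8 carries one hydrogen and a triple bond to N6, which bears the formal positive charge, and O1, bonded to N6, bears the formal negative charge. Beside it stands formaldehyde, with two hydrogens on C5 and a double bond from C5 to O7.

The step drawn here, read from left to right, is a 1,3-dipolar cycloaddition of a nitrile oxide to a carbonyl group.

Which bonds change between the two molecules? Two bonds form: C8-O7 joins the nitrile carbon to the carbonyl oxygen, and O1-C5 joins the oxygen of the nitrile oxide to the carbonyl carbon. C8-N6 drops to a double bond, and O7-C5 drops to a single bond.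

What does the product look like? It is a five-membered ring running C8, N6, O1, C5, O7 and back to C8, with no formal charge on any atom.

The geometries are those optimised in the gas phase, and a solvent model enters by single-point energies on them; the level is B3LYP-D3(BJ)/def2-SVP throughout, and the kind of energy is electronic; each barrier stands above the separated molecules.

From the gas phase to a conductor-like polarizable continuum model of acetonitrile this step's barrier goes from 11.7 kcal/mol to 14.1 kcal/mol; that makes a shift of +2.4 kcal/mol.

Taking the 72 counted steps of the class together, the shift of the barrier has +2.8 kcal/mol as its median and +2.3 kcal/mol to +3.5 kcal/mol as the span of eight in ten; this step belongs to those counted and lies within that span.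

When a further step of the class is taken up, the estimate of the barrier in the conductor-like model of acetonitrile is the value in the gas phase plus 2.8 kcal/mol; that estimate has a margin of 0.7 kcal/mol, the span's greatest distance from the median; such a margin leaves the continuum model's own error aside.

For the step at hand, 11.7 kcal/mol plus 2.8 kcal/mol gives 14.5 kcal/mol; computed in the conductor-like model of acetonitrile, the barrier is 14.1 kcal/mol, a distance of 0.4 kcal/mol, inside the margin; without the 2.8 kcal/mol of the rule the gap is 2.4 kcal/mol.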